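Bonds to make and break, read by label off `C/[CH:2]=[C:6](\C)[C:7](N)=[O:1]>>C[C@H:2]1[O:1][C:7](N)=[C:6]1C`. The bonds that change in this step: a carbon-oxygen bond forms, a carbon-carbon single bond becomes a double bond, a carbon-carbon double bond becomes a single bond and a carbon-oxygen double bond becomes a single bond; the members of its class, steps that start from one molecule, drawn from a public data set and recomputed here, share this pattern. Of a structure only the changing bonds, and which of them have an atom in common, decide on membership; 9 non-hydrogen atoms is the largest member's size.

The reactant is an open-chain unsaturated primary amide with four carbons in its main chain. C7 is the carbonyl carbon: it carries the amino group, the double bond to O1 and the single bond to C6. C6 carries a methyl group and stands in a double bond to C2, and C2 carries a methyl group and one hydrogen. O1 and C2 are three bonds apart, through C7 and C6. The one new bond is C2-O1, which joins the carbonyl oxygen to the alkene carbon remote from the carbonyl. C6-C2 drops to a single bond, C7-C6 rises to a double bond, and C7-O1 drops to a single bond. These three stay as links between the same atoms. At the saddle point, O1, C2, C6 and C7 make up a ring of four reacting atoms. The product is an oxete, a four-membered ring holding one oxygen and one carbon-carbon double bond. C2 is now a stereocentre bearing its methyl group, its hydrogen, O1 and C6, and C7 now bears the amino group on the ring double bond.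

Geometries from B3LYP-D3(BJ)/def2-SVP; on them electronic energies in the gas phase, barriers from the minimum at the reactant end of the path. The barrier of this step: 57.1 kcal/mol at B3LYP-D3(BJ)/def2-SVP; 56.4 kcal/mol at ωB97M-V/def2-TZVP; the move, -0.7 kcal/mol. That move has a median of -2.1 kcal/mol in its class (123 steps computed alike) and runs from -4.3 kcal/mol to -0.6 kcal/mol in eight of ten: this step lies inside that span. A median move of -2.1 kcal/mol is less than the scatter around it: the allowance counts for more than the median; take the barrier at B3LYP-D3(BJ)/def2-SVP of a next step computed alike and add the median of its class; the barrier at ωB97M-V/def2-TZVP should lie within 2.2 kcal/mol of that: of the steps counted, eight of ten or more bear that out. With nothing added this step's barrier at B3LYP-D3(BJ)/def2-SVP lies 0.7 kcal/mol from the one at ωB97M-V/def2-TZVP; the class's median brings it to 55.0 kcal/mol, which is 1.4 kcal/mol off: within the allowance; for this one step adding the median widens the miss. This step is itself among the 123 steps counted.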